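`C[SiH:4](C)[CH2:2]/[CH:9]=[CH:6]/c1cccc([N+](=O)[O-])c1>>C[SiH:4](C)[C@H:6](c1cccc([N+](=O)[O-])c1)[CH:9]=[CH2:2]`

`C[SiH:4](C)[CH2:2]/[CH:9]=[CH:6]/c1ccccc1Cl>>C[SiH:4](C)[C@@H:6](c1ccccc1Cl)[CH:9]=[CH2:2]`

Taken from left to right as drawn, the one reaction is a 1,3-silyl shift of an allylsilane and so is the other.

The 3-nitrophenyl member and the 2-chlorophenyl member share one reacting frame: a dimethylsilyl group with its silicon Si4, and a three-carbon chain running C2, C9, C6. The left-hand side of each reaction is an allylsilane, with Si4 on the methylene carbon C2, a single bond from C2 to C9, a double bond from C9 to C6, and an aryl ring on C6. The right-hand side is an isomer of it, with Si4 on C6 and a vinyl group, C9 and its terminal methylene C2, also on C6. The bond Si4-C6 forms. The bond Si4-C2 breaks. C2-C9 rises to a double bond, and C9-C6 drops to a single bond. On the right-hand side, C6 holds four different groups: hydrogen, silicon, vinyl and aryl.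

The one group that is changed is the aryl ring. In the 3-nitrophenyl member, the nitro group stands meta to the ring carbon bonded to C6. In the 2-chlorophenyl member, the chlorine stands ortho, on the ring carbon next to the one bonded to C6. On both sides of both reactions the aryl ring sits directly on C6, an atom whose bonds change, while the nitro group and the chlorine stand out on the ring, off the atoms whose bonds change.

The same structures, those optimised at B3LYP-D3(BJ)/def2-SVP, are used at both levels; only the level changes; the reaction energies stay electronic and in the gas phase; two reaction energies within 1.0 kcal/mol of each other are too close to call; otherwise the more negative one is named as the lower; right-hand side less left-hand side, taken between the reactant and the product, each at its lowest located minimum: that is either member's reaction energy.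

The 3-nitrophenyl member's reaction energy at B3LYP-D3(BJ)/def2-SVP amounts to 5.5 kcal/mol, the 2-chlorophenyl member's to 3.9 kcal/mol; the 2-chlorophenyl member's reaction energy is the lower of the two, by 1.6 kcal/mol.

For the reaction energy at ωB97M-V/def2-TZVP the calculation returns 4.0 kcal/mol for the 3-nitrophenyl member and 3.1 kcal/mol for the 2-chlorophenyl member; the two differ by 0.9 kcal/mol: too close to call.

On paper, the 2-chlorophenyl member's reaction forwards and the 3-nitrophenyl member's backwards add up to an exchange, whose energy is the 2-chlorophenyl member's reaction energy less the 3-nitrophenyl member's.

The shifts from B3LYP-D3(BJ)/def2-SVP to ωB97M-V/def2-TZVP are -1.5 kcal/mol (the 3-nitrophenyl member) and -0.8 kcal/mol (the 2-chlorophenyl member); that takes the difference from -1.6 kcal/mol to -0.9 kcal/mol: a change of 0.7 kcal/mol.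

From 186 reactions of this class 245 pairs were formed and counted: a pair's difference changes by a median of 0.6 kcal/mol, against 0.8 kcal/mol for a reaction energy alone, both as sizes; in eight pairs out of ten the change is 1.6 kcal/mol or less; ranking is possible at B3LYP-D3(BJ)/def2-SVP for 137 pairs: at ωB97M-V/def2-TZVP the ranking comes out the same in 94, opposite in none, too close to call in 43; this pair is part of that count.

For a pair of the class that was not counted, take the difference as it stands at B3LYP-D3(BJ)/def2-SVP and use that value at ωB97M-V/def2-TZVP: eight pairs out of ten stay within 1.6 kcal/mol; the lower member stays the lower in 94 of 137 pairs that can be ranked; single reaction energies are shifted more, but less than twice as much: 0.8 kcal/mol against 0.6 kcal/mol in the median; the accuracy of either level is not what these counts test.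

Held against that rule, this pair's difference changes by 0.7 kcal/mol, within the rule's 1.6 kcal/mol; the ranking that can be given at B3LYP-D3(BJ)/def2-SVP, with the 2-chlorophenyl member lower, is too close to call at ωB97M-V/def2-TZVP.

How often such an estimate holds was counted on some computed cases of the class; for further cases it may hold less often.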